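`CC(=O)[C@@H:7]([O:5][C:6](C)=[O:2])[CH2:4]c1ccccc1>>C[C:6]([OH:2])=[O:5].CC(=O)/[CH:7]=[CH:4]/c1ccccc1`

`CC(=O)[C@@H:7]([O:5][C:6](C)=[O:2])[CH2:4]C(F)(F)F>>C[C:6]([OH:2])=[O:5].CC(=O)/[CH:7]=[CH:4]/C(F)(F)F`

Taken from left to right as drawn, each of the two reactions is an ester pyrolysis (syn elimination of an acid from a carboxylic or carbonic ester).

In the phenyl member and the trifluoromethyl member alike, the left-hand side is one molecule, a ketone with an acetate ester on the carbon next to its carbonyl group. That carbon is C7. It is bonded to the ester oxygen O5, and O5 is bonded to the ester carbonyl carbon C6, which carries the carbonyl oxygen O2. C7 is also bonded to C4, a methylene carbon, and one of the two hydrogens on C4 is H4. The right-hand side of each reaction is two molecules. One is acetic acid, which holds C6, O2, O5 and H4. The other is an unsaturated ketone, which holds C4 and C7. The right-hand side has the new bond H4-O2. The bonds H4-C4 and C7-O5 are gone. C4-C7 rises to a double bond, O5-C6 rises to a double bond, and C6-O2 drops to a single bond. The one group that is changed is the group on C4: a phenyl group in the phenyl member, a trifluoromethyl group in the trifluoromethyl member. On the left-hand side this group stands on C4, an atom whose bonds change, and next to C7. On the right-hand side it stands on C4 of the new double bond, in the unsaturated ketone.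

One definition serves both members: right-hand side less left-hand side, taken between the separate, relaxed molecules of the two sides; what is compared throughout is the reaction energy at B3LYP-D3(BJ)/def2-SVP in the gas phase; the structures of reactants and products were optimised once, at B3LYP-D3(BJ)/def2-SVP, and their harmonic frequencies come from that level too; lower means more negative or less positive, and a lower member is named only where the two differ by more than 1.0 kcal/mol; in the zero-point-corrected energy each molecule's electronic energy is raised by the zero-point energy of its harmonic vibrations.

The phenyl member has a reaction energy of 14.4 kcal/mol in electronic energy, the trifluoromethyl member one of 22.7 kcal/mol: the phenyl member is lower in reaction energy by 8.3 kcal/mol.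

For the reaction energy in the zero-point-corrected energy the calculation returns 12.0 kcal/mol for the phenyl member and 20.0 kcal/mol for the trifluoromethyl member: the phenyl member is lower in reaction energy by 8.0 kcal/mol.

Subtracting the phenyl member's reaction energy from the trifluoromethyl member's gives the energy of a formal exchange: the trifluoromethyl member's reaction forwards, the phenyl member's backwards.

Between electronic energy and the zero-point-corrected energy the shifts in reaction energy are -2.4 kcal/mol for the phenyl member, -2.7 kcal/mol for the trifluoromethyl member; that takes the difference from +8.3 kcal/mol to +8.0 kcal/mol: a change of 0.3 kcal/mol.

The count for this class covers 204 pairs built from 220 reactions: one reaction energy shifts by 2.9 kcal/mol and a pair's difference by 0.2 kcal/mol (median sizes); in eight pairs out of ten the difference changes by 0.4 kcal/mol at most; a lower member can be named in electronic energy in 128 pairs: in the zero-point-corrected energy the same member is lower in 124, the other in none, and the call is too close in 4; this pair is one of the pairs counted for the class.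

For a pair of the class that was not counted, no correction is applied: the difference in electronic energy is taken over in the zero-point-corrected energy, and eight times out of ten that misses by 0.4 kcal/mol or less; in 124 of the 128 ranked pairs the lower member stays the same; for a single reaction energy the median shift is 2.9 kcal/mol: at least twice a difference's 0.2 kcal/mol; whether the harmonic treatment is right in itself, these counts do not say.

Held against that rule, this pair's difference changes by 0.3 kcal/mol, within the rule's 0.4 kcal/mol; in electronic energy as in the zero-point-corrected energy, the lower reaction energy belongs to the phenyl member.

How often such an estimate holds was counted on some computed cases of the class; for further cases it may hold less often.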